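What the forecaster could see was the drawing of the two ends of the step, with the bonds that change marked; what it could not see was any number from the calculation.

Here is the step: `[H]/N=[CH:9]\[C:8](=C)[C:2]#[CH:5]>>[H]/N=[CH:9]\[CH:5]=[C:2]=[C:8]=C`.

On the left, C8 carries three things: a methylene end by a double bond, the imine carbon C9, and the alkyne carbon C2. C2 is triple-bonded to the terminal carbon C5. On the right, C9 stands on C5, and C5, C2, C8 and the methylene end make one row of three cumulated double bonds. C9-C5 forms and C8-C9 breaks. C8-C2 rises to a double bond, and C2-C5 drops from triple to double. No hydrogen moves.

The forecaster pictured C9 passing from C8 to C5 through a bridged arrangement with C9 roughly equidistant from both. The forecaster reasoned that a strong carbon-carbon single bond would have to break with only weak partial bonding to make up for it. It thought the imine double bond could help spread charge in the bridged structure and lower the cost somewhat. It judged that the breaking bond would still weigh heaviest in the barrier. The forecaster argued that the cumulated product would lie above the enyne in energy. It expected the transition state to be shifted a little toward the product, with the breaking C8-C9 bond a little shorter than the forming C9-C5 bond. The forecaster reasoned that two such similar carbon centres should keep the geometry close to symmetric, and it judged the position central.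

Now for the calculation, beginning with the geometry. At the transition state the reacting atoms C9, C8, C2 and C5 form a ring of four atoms. The optimised path starts from C8-C9 at 1.49 Å at the reactant end of the path. The transition state has C8-C9 at 2.11 Å at the transition state, and the forecast of 1.95 Å for C8-C9 is 0.16 Å shorter than the calculated value. On the new bond, the same structure has C9-C5 at 2.08 Å. The forecast of 2.05 Å for C9-C5 is 0.03 Å shorter than the calculated value and counts as a hit. The path ends with C9-C5 at 1.48 Å at the product end of the path.

Next come the bonds themselves. By bond order is meant the Wiberg bond order in the IAO basis, by charge the IAO charge, at B3LYP-D3(BJ)/def2-SVP. The two bonds at the heart of the shift show a bond order of 0.35 for C9-C5 at the transition state and a bond order of 0.32 for C8-C9. Along the carbon row the structure has a bond order of 1.47 for C8-C2 and a bond order of 2.10 for C2-C5. C9-C5 has covered 31% of the way to its product bond order, and C8-C9 has covered 71% of the way to its product bond order. At the transition state, C9-C5 is less advanced than C8-C9. The two forming and breaking bonds have made 51% of their change in bond order on average at the transition state, with a synchronicity of 0.61 at the transition state. The blind forecast that the transition state would be central holds: this is a central transition state. Along the path the bonds change in one stage.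

The charges on the three carbons are worth a look too. The carbon that moves starts with 0.04 e on C9 at the reactant end of the path and comes to 0.17 e on C9 at the transition state. The atom it leaves has -0.03 e on C8 at the reactant end of the path and then -0.10 e on C8 at the transition state. The atom it joins has -0.20 e on C5 at the reactant end of the path and then -0.29 e on C5 at the transition state.

That leaves the energy. The level is ωB97M-V/def2-TZVP//B3LYP-D3(BJ)/def2-SVP in the gas phase and the energies are given in electronic energy, unless something else is named; a barrier is counted from the minimum at the reactant end of the path. For the two ends of the step, the calculation gives an 8.6 kcal/mol reaction energy in electronic energy between the minima at the two ends of the path at ωB97M-V/def2-TZVP//B3LYP-D3(BJ)/def2-SVP in the gas phase. The climb to the transition state comes out as a barrier of 93.6 kcal/mol in electronic energy above the minimum at the reactant end of the path at ωB97M-V/def2-TZVP//B3LYP-D3(BJ)/def2-SVP in the gas phase. The blind forecast of 58.0 kcal/mol for the barrier in electronic energy above the minimum at the reactant end of the path at ωB97M-V/def2-TZVP//B3LYP-D3(BJ)/def2-SVP in the gas phase lies 35.6 kcal/mol under the calculated value.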